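Which bonds change in the step `C[O:7][C:8]1(N)C[O:4][CH2:6]1>>C[O:7][CH2:6][C@:8]1(N)C[O:4]1`, and what does its barrier say for a further step of its class? A class here gathers steps in which the same bonds change; in this step two carbon-oxygen bonds form and two carbon-oxygen bonds break; its fellow members are steps that start from one molecule, from two public data sets, recomputed here. Membership goes by the changing bonds and by which of them share an atom, not by what else the molecule bears; the largest member has 9 non-hydrogen atoms.

In the reactant C8 bears a methoxy group, joined through O7, and an amino group. The ring has four atoms: C8, an unlabelled methylene carbon, the ring oxygen O4 and the methylene carbon C6. O7 carries a methyl group as its other substituent, and C6 stands between O4 and C8 with two hydrogens. The bond C8-O7 breaks and the bond C6-O7 forms, which places the methoxy group on C6. The bond C6-O4 breaks and the bond C8-O4 forms, which joins the ring oxygen to C8. At the saddle point the reacting atoms C8, O7, C6 and O4 make up a ring of four atoms. New in the product is a three-membered ring of C8, O4 and the unlabelled methylene carbon. C8 now bears O4, the amino group and C6, and C6 now bears the methoxy oxygen O7. The product is drawn with a defined configuration at C8.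

B3LYP-D3(BJ)/def2-SVP for energies, geometries and harmonic frequencies alike, an ideal gas at 298.15 K and 1 atm; in this class one molecule passes through the saddle point, and barriers count from the minimum at the reactant end of the path. Three terms lead from the electronic barrier to the free energy of activation: zero-point energy, thermal enthalpy, and minus the temperature times the entropy, each as a change. This step's barrier goes from 72.7 kcal/mol in electronic energy to 68.8 kcal/mol in free energy: by -3.9 kcal/mol. Taken alone the entropy term amounts to -0.8 kcal/mol; with one molecule, translation is kept and rotation nearly so, and what changes is vibration. The class is counted over 127 steps: their median correction is -3.5 kcal/mol, and four in five of them fall between -4.9 kcal/mol and -2.6 kcal/mol; the step told here lies inside that range. With only the electronic barrier of a further step in hand: take off 3.5 kcal/mol, keep 1.4 kcal/mol as margin; at least four of five counted steps lay inside. Here: 72.7 kcal/mol less 3.5 kcal/mol leaves 69.2 kcal/mol, against 68.8 kcal/mol computed: 0.4 kcal/mol apart, inside the margin.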